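At the reactant end of the path, before any bond has started to change, two separate molecules stand on the left of this scheme: `Fc1ccccc1[C:2]#[N+:8][S-:5].c1coc([CH:4]=[CH2:6])n1>>Fc1ccccc1[C:2]1=[N:8][S:5][CH2:6][C@H:4]1c1ncco1`. The step drawn here, read from left to right, is a 1,3-dipolar cycloaddition of a nitrile sulfide to an alkene. The nitrile sulfide `Fc1ccccc1[C:2]#[N+:8][S-:5]` holds a chain of three atoms, C2, N8 and S5. As drawn, C2 is joined to N8 by a triple bond, N8 carries a formal positive charge, and S5, at the end of the chain, carries a formal negative charge. C2 bears an aryl group: a benzene ring with a fluorine atom on the ring carbon adjacent to the ring carbon bonded to C2. N8 and S5 bear no further substituent. The alkene `[CH2:6]=[CH:4]c1ncco1` is a vinyl group on an oxazole ring. C4 and C6 are joined by a double bond. C4 is the inner alkene carbon: it bears one hydrogen and the oxazole ring, attached through the ring carbon that lies between the ring oxygen and the ring nitrogen. C6 is the terminal carbon, a methylene end with two hydrogens.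

Reading across the arrow, C2-C4 forms, joining the carbon end of the nitrile sulfide to the substituted alkene carbon. S5-C6 forms, joining the sulfur end to the methylene end. C4-C6 drops to a single bond. C2-N8 drops to a double bond. N8 and S5 stay bonded to each other, and their formal charges are gone in the product `Fc1ccccc1[C:2]1=[N:8][S:5][CH2:6][C@H:4]1c1ncco1`. That product holds a five-membered ring with one sulfur, one nitrogen and three carbons. Going round it, the ring runs from C2 to N8, S5, C6, C4 and back to C2. The aryl group stays on C2, now a ring carbon doubly bonded to N8. C4 is now a ring carbon with one hydrogen and the oxazole ring, and it is a stereocentre, drawn with one configuration. C6 is a ring methylene bonded to S5. Every bond of the aryl ring and the oxazole ring stands as drawn on both sides of the arrow.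

How far a bond has come means the share that it has made of its change in Wiberg bond order between the path's two ends; energies are electronic, at B3LYP-D3(BJ)/def2-SVP, in the gas phase, counted from the complex of the two partners. The step has a barrier of 11.6 kcal/mol and a reaction energy of -31.1 kcal/mol. At the saddle point C2-C4 measures 2.29 Å (bond order 0.26) and S5-C6 measures 2.54 Å (bond order 0.36). 32%: so far, on the mean, the two forming bonds have come at the saddle point; over 410 steps of the class, computed alike, the median is 27%, and the middle eight tenths run from 22% to 32%: this step lies at the upper edge of that span, within a point of its end. Halved at the median of their reaction energies, -33.6 kcal/mol, these steps show a median of 26% at the saddle points of the more downhill half and of 29% in the other half: in this class the bonds have come less far at the saddle points of the more downhill steps; this step is of the less downhill half. Over 87 classes computed alike the classes' saddle points lie at a median of 27% in the most downhill third of the classes, by their median reaction energies (-107.9 kcal/mol to -31.5 kcal/mol), of 39% in the middle third and of 51% in the third at the uphill end (-9.5 kcal/mol to +39.7 kcal/mol); this step's class, at -33.6 kcal/mol, stands in the first third; for related steps textbooks know this direction, the more downhill the earlier the saddle point, as the Hammond postulate. A next step of this step's class has 5 points to allow for around the class's median: eight of ten or more of its steps keep within that; less far the more downhill that next step is. B3LYP-D3(BJ)/def2-SVP puts this step's reaction energy too high: on the same geometries ωB97M-V/def2-TZVP gives -42.0 kcal/mol. At ωB97M-V/def2-TZVP the median reaction energy for this step's class would be about -44 kcal/mol in place of -33.6 kcal/mol.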